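Which bonds have to be made and broken in `CCC[C:10](=[C:9]=[O:2])[C:5](C)=[O:4].C[C:1]#[CH:6]>>CCC[c:10]1[c:9](=[O:2])[cH:6][c:1](C)[o:4][c:5]1C`? Two bonds form, O4-C1 and C9-C6, and no bond breaks outright: everything else that changes is a change of bond order. As drawn, from left to right, this step is a [4+2] cycloaddition of an alpha-oxoketene with an alkyne to a 4H-pyran-4-one.

Take the partners one at a time. What is `CCC[C:10](=[C:9]=[O:2])[C:5](C)=[O:4]`? Its ketene unit is the row C10, C9, O2, with a double bond on each side of C9. C10 carries two groups: a propyl chain and C5. C5 is a carbonyl carbon, double-bonded to O4 and bearing a methyl group. And what is `C[C:1]#[CH:6]`? It is a three-carbon alkyne: C1 and C6 are joined by the triple bond, C1 bears a methyl group and C6 bears a hydrogen.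

Now follow the atoms. O4, the oxygen of the carbonyl group on C5, makes its new bond to C1, the alkyne carbon with the methyl group. C9, the middle atom of the ketene unit, makes its new bond to C6, the alkyne carbon with the hydrogen. So read the row O4, C5, C10, C9 as a unit of four atoms whose two ends each take one alkyne carbon.

What does that do to the bonds in between? O4-C5 drops to a single bond. C5-C10 rises to a double bond. C10-C9 drops to a single bond. C1-C6 drops to a double bond. O2 stays on C9 as the oxygen of a carbonyl group.

Where does everything end up in `CCC[c:10]1[c:5](C)[o:4][c:1](C)[cH:6][c:9]1=[O:2]`? The ring of the product holds six atoms, in the order O4, C5, C10, C9, C6, C1. Go round it and read off what each atom carries. C5 has its methyl group, C10 has its propyl chain, C9 has O2, C6 has its hydrogen and C1 has its methyl group. You will see that O4 stands between the two methyl-bearing carbons, and that the propyl chain sits on C10, next to both C5 and C9.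

Energies are electronic, at B3LYP-D3(BJ)/def2-SVP in the gas phase, counted from the complex of the two partners; how far a bond has come means the share made of its change in Wiberg bond order between the path's two ends. The step has a barrier of 19.8 kcal/mol and a reaction energy of -61.2 kcal/mol. At the saddle point O4-C1 measures 2.34 Å (bond order 0.11) and C9-C6 measures 1.99 Å (bond order 0.39). There the two forming bonds have come 23% of their way on the mean; in its class, 102 steps computed alike, the median is 24% and eight of ten lie between 15% and 27%: this step lies inside that span. Of these steps the half with a reaction energy of -58.8 kcal/mol or under has its saddle points at a median of 21%, the other half at 26%: in this class the bonds have come less far at the saddle points of the more downhill steps; this step is of the more downhill half. Three classes, computed alike and ordered by their median reaction energies, each with that median and, behind it, the median of how far the bonds have come at its saddle points: this step's class, 102 steps: -58.8 kcal/mol, 24%; a retro-Diels-Alder loss of dinitrogen from a 3,6-dihydropyridazine to a diene, 327 steps: -31.5 kcal/mol, 39%; a retro-Diels-Alder loss of an alkene from a bicyclooctadiene to an arene, 108 steps: -5.2 kcal/mol, 51%. Of every 100 steps of this step's class 0 have the bond in O4-C1's place further along at the saddle point, 81 the one in C9-C6's place, and in 19 the two are level or no call can be made; in this step C9-C6 is the further along. A next step of this step's class has 9 points to allow for around the class's median: eight of ten or more of its steps keep within that; less far the more downhill that next step is.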